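`[H]/N=[N+:1](/C=[C-:5]/[H])[CH3:2]`

Notes to self on the methyl shift. Two bonds matter here: C2-C5 forms and C2-N1 breaks. Nothing else on the skeleton is made or cut.

The reactant is `[H]/N=[N+:1](/C=[C-:5]/[H])[CH3:2]`. N1 carries the formal positive charge and holds the methyl carbon C2. N1 is also joined to a vinyl carbon, and that carbon is double-bonded to C5, which carries the formal negative charge and one hydrogen. The product is `[H]/N=[N:1]/C=[CH:5]\[CH3:2]`. There the methyl group stands on C5, both formal charges are gone, and N1 keeps its double bond to the nitrogen that bears a hydrogen. So the methyl group moves from N1 across the one carbon in between to C5, and the reacting atoms form a ring of four atoms at the transition state.

Questions for the walk along the path. How high is the top? Where on the path does the top lie? How do the two bonds stand at points on either side of it? Do they change in one go or in separate phases?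

Conventions, so I do not mix things up later: charges are IAO charges and bond orders are Wiberg bond orders in the IAO basis. Likewise, unless something else is named, an energy here is an electronic energy at B3LYP-D3(BJ)/def2-SVP in the gas phase, and a barrier is counted from the minimum at the reactant end of the path.

Start on the reactant side of the top, looking at how long C2-N1 is and how close C2 has come to C5. The calculation finds that at 27% of the stretch of the path in which the bonds change the electronic energy at B3LYP-D3(BJ)/def2-SVP in the gas phase is 31.2 kcal/mol above the minimum at the reactant end of the path, with C2-C5 at 2.41 Å (bond order 0.25), C2-N1 at 1.91 Å (0.61).

Next thing to look for is the top itself. On its position, the transition state comes at 41% of the stretch of the path in which the bonds change. In terms of the bonds, judged by how far the bond changes have come, the transition state is central.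

What do the two bonds do around there? For the bond to nitrogen, C2-N1 reaches half of its change at 37% of the stretch of the path in which the bonds change. For the bond to carbon, C2-C5 reaches half of its change at 48% of that stretch. On the overall shape, along the path the bonds change in one stage.

Now the height. The path's own top corresponds to a barrier in electronic energy above the minimum at the reactant end of the path at B3LYP-D3(BJ)/def2-SVP in the gas phase that comes to 35.1 kcal/mol. A single-point check on the same geometries yields a barrier in electronic energy above the minimum at the reactant end of the path at ωB97M-V/def2-TZVP//B3LYP-D3(BJ)/def2-SVP in the gas phase that comes to 37.9 kcal/mol.

Last, go to the product end of the stretch and look at the methyl carbon again: what is its distance to C5, what is left of its link to N1, and where is the energy relative to the start? Computed there, at 97% of the stretch of the path in which the bonds change the electronic energy at B3LYP-D3(BJ)/def2-SVP in the gas phase is 20.4 kcal/mol below the minimum at the reactant end of the path, with C2-C5 at 1.78 Å (bond order 0.97), C2-N1 at 2.31 Å (0.04).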